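In `C[C:1]#[N+:5][CH-:4]/[CH:10]=[C:9](/c1ccc(F)cc1)[CH3:8]>>C/[CH:1]=[N:5]/[CH:4]=[CH:10]\[C:9](c1ccc(F)cc1)=[CH2:8]`, the bond to make is H8-C1 and the bond to break is H8-C8. The step drawn here, read from left to right, is a [1,6] shift of hydrogen from a methyl group, cis to the dipole on the far carbon of the vinyl group, to the nitrile carbon of a C-vinyl nitrile ylide, giving a 2-azatriene. The reactant carries a formal positive charge on N5 and a formal negative charge on C4, which bears one hydrogen and is joined to N5 and C10. C1 has a methyl group of its own and a triple bond to N5, and it holds no hydrogen. C10 bears one hydrogen and a double bond to C9. C9 carries the para-fluorophenyl group and the methyl carbon C8, whose three hydrogens include H8. H8 passes from C8 to C1. C8 ends as a methylene end, and C8-C9 rises to a double bond. C9-C10 drops to a single bond, and C10-C4 rises to a double bond. C1 ends with one hydrogen and its methyl group, and its link to N5 is drawn as a double bond. The product `[CH2:8]=[C:9](/[CH:10]=[CH:4]\[N:5]=[CH:1]\C)c1ccc(F)cc1` has no formal charge on N5 or C4. The level is B3LYP-D3(BJ)/def2-SVP throughout, and the kind of energy is electronic; the zero of every barrier is the reactant at its lowest located minimum; a solvent model enters by single points alone, on the geometries optimised in the gas phase. This step's barrier stands at 12.3 kcal/mol in the gas phase and at 13.6 kcal/mol in a conductor-like polarizable continuum model of acetonitrile: the change of medium shifts the barrier by +1.3 kcal/mol. With 166 steps of this class counted, the barrier shifts by a median of +1.2 kcal/mol, in eight of ten steps by +0.8 kcal/mol to +1.5 kcal/mol; this step is one of the counted; it lies within that span. With a further step of the class in view, the barrier in the conductor-like model of acetonitrile is estimated as the one in the gas phase plus 1.2 kcal/mol, plus or minus 0.4 kcal/mol (so far does the span reach from its median); such a margin leaves the continuum model's own error aside. Carried out on this step, the rule gives 12.3 kcal/mol plus 1.2 kcal/mol, that is 13.5 kcal/mol, beside 13.6 kcal/mol computed in the conductor-like model of acetonitrile; the two lie 0.1 kcal/mol apart, inside the margin; the barrier in the gas phase, left as it is, lies 1.3 kcal/mol from the value computed in the conductor-like model of acetonitrile.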